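In `N#CC[N:7]=[N+:1]=[N-:5].N#C[CH:2]=[CH2:8]>>N#CC[N:7]1[N:1]=[N:5][CH2:8][C@H:2]1C#N`, a cyanomethyl group sits on N7, the azide nitrogen bonded to carbon, and a cyano group sits on C2, the alkene carbon that carries one hydrogen. The step drawn here, read from left to right, is a 1,3-dipolar cycloaddition of an azide to an alkene. The left side holds two molecules. One is azidoacetonitrile, with its three nitrogens in a chain N7, N1, N5; N1 bears a formal positive charge and N5, the terminal nitrogen, a formal negative charge. The other is acrylonitrile, whose C2 is double-bonded to C8, a methylene end with two hydrogens and no further group. The right side holds one molecule, a five-membered ring of N7, N1, N5, C8 and C2 in that order, with no formal charges. Two bonds are new there: N7-C2 forms between the substituted nitrogen and the cyano-bearing carbon, and N5-C8 forms between the terminal nitrogen and the methylene carbon. No pair of bonded atoms comes apart: N7-N1 drops to a single bond, and C2-C8 drops to a single bond. The double bond of the ring stands between N1 and N5. C2 is drawn as a stereocentre with one configuration given, its four partners being the cyano group, one hydrogen, N7 and C8. The geometries come from B3LYP-D3(BJ)/def2-SVP and stay the same at both levels; a reaction energy is the difference between the separate, relaxed molecules of the two sides; the comparison is of electronic energies in the gas phase. At B3LYP/def2-SVP this step's reaction energy is -19.6 kcal/mol; at B3LYP-D3(BJ)/def2-SVP it is -25.5 kcal/mol: the reaction energy shifts by -5.9 kcal/mol. Among the 636 steps counted for this class, the shift has a median of -7.5 kcal/mol, eight of ten from -9.2 kcal/mol to -6.0 kcal/mol; this step, one of those counted, lies over that span. On a further step of the class, take 7.5 kcal/mol off the value at B3LYP/def2-SVP, and the result estimates that step's reaction energy at B3LYP-D3(BJ)/def2-SVP, give or take 1.7 kcal/mol, as far as that span reaches from the median; the margin is on the shift between the two levels alone, not on how accurate either level is. Worked on this step, -19.6 kcal/mol less 7.5 kcal/mol makes -27.1 kcal/mol, where B3LYP-D3(BJ)/def2-SVP gives -25.5 kcal/mol; the two values lie 1.6 kcal/mol apart, inside the margin; since the margin is the span's longer side, a step beyond the end nearer the median can still lie inside it.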